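`C1CC([C:6]2(C3CCC3)[N:3]=[N:1][CH2:4][S:2]2)C1`

C6 carries two cyclobutyl groups and no hydrogen, each group joined to it through a ring carbon bearing one hydrogen, while C4 is a plain methylene with two hydrogens: `C1CC([C:6]2(C3CCC3)[N:3]=[N:1][CH2:4][S:2]2)C1>>C1CC([C-:6](C2CCC2)[S+:2]=[CH2:4])C1.[N:3]#[N:1]`. The step drawn here, read from left to right, is a loss of dinitrogen from a 2,5-dihydro-1,3,4-thiadiazole to a reactive thiocarbonyl ylide, which goes on to a thiirane in the Barton-Kellogg olefination. The left side is a single neutral molecule, a five-membered ring that runs C6, N3, N1, C4, S2 and back to C6, with a double bond between N3 and N1. Its drawing has no formal charges. The right side holds two molecules. One is dinitrogen, made of N1 and N3 alone. The other is an open chain with no five-membered ring left in it: the methylene C4 stands at one end, and its only neighbour other than its hydrogens is S2. S2 bears a formal plus charge and has C4 and C6 as its neighbours. C6 bears a formal minus charge and has three neighbours, S2 and the two cyclobutyl groups. Two bonds break, C4-N1 and N3-C6. The product side draws no link between atoms that were unlinked on the left. N1-N3 rises to a triple bond. C4-S2 rises to a double bond. Reaction energies are differences between the separate, relaxed molecules of the two sides; the comparison is of electronic energies in the gas phase; both levels are run on one set of geometries, from B3LYP-D3(BJ)/def2-SVP. The reaction energy of this step is 6.9 kcal/mol at M06-2X/def2-TZVP, 9.5 kcal/mol at ωB97M-V/def2-TZVP: the reaction energy shifts by +2.6 kcal/mol. Among the 31 steps counted for this class, the shift has its median at +3.5 kcal/mol; +2.2 kcal/mol to +4.1 kcal/mol holds eight of ten; this step, one of those counted, lies inside that span. Given a further step of the class, the estimate of the reaction energy at ωB97M-V/def2-TZVP is the value at M06-2X/def2-TZVP plus 3.5 kcal/mol, with a margin of 1.3 kcal/mol, as far as that span reaches from the median; that margin is on the change of level alone. This step by the rule: 6.9 kcal/mol plus 3.5 kcal/mol comes to 10.4 kcal/mol, where ωB97M-V/def2-TZVP gives 9.5 kcal/mol; 0.9 kcal/mol apart, inside the margin.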